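`CO[C:3](=[O:5])[CH-:6][N+:8]#[C:7]c1cccc([N+](=O)[O-])c1`

The bond we have to make is C7-O5, in `CO[C:3](=[O:5])[CH-:6][N+:8]#[C:7]c1cccc([N+](=O)[O-])c1>>CO[c:3]1[o:5][c:7](-c2cccc([N+](=O)[O-])c2)[n:8][cH:6]1`, and no bond has to break outright.

The step drawn here, read from left to right, is a ring closure of a C-acyl nitrile ylide to an oxazole.

Let us walk along the left side of the drawing. The methyl ester group has C3 as its carbonyl carbon, with O5 double-bonded to it and the methoxy group on it as well. C3 is joined to C6, which carries one hydrogen and a formal negative charge. C6 is joined to N8, which carries a formal positive charge, and N8 is triple-bonded to C7. C7 holds the benzene ring, and the nitro group sits meta on that ring.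

The chain O5, C3, C6, N8, C7 has two free ends, so joining O5 to C7 closes a ring. The molecule on the right carries a five-membered ring. The methoxy group stays on C3, the nitrophenyl ring stays on C7, and C6 keeps its hydrogen. The nitro group has its own formal charges on both sides; those on C6 and N8 are gone on the right. C3-O5 drops to a single bond, and C6-C3 gains double-bond character. C7-N8 is triple on the left and a ring bond on the right.

We want to know how high the climb is, where its top lies, and how far the new bond has come there. Two conventions go on the board now. For every number that comes, unless the sentence names something else, read every energy as electronic energy at B3LYP-D3(BJ)/def2-SVP in the gas phase and every barrier as measured from the minimum at the reactant end of the path. For the bonds, the bond orders are of Wiberg's kind, in the IAO basis. The path has a single stage.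

Our eyes go to C7 and O5, the pair that has to meet. How far apart are they on the ascent? 26% into the stretch of the path in which the bonds change, the electronic energy at B3LYP-D3(BJ)/def2-SVP in the gas phase stands at 6.1 kcal/mol above the minimum at the reactant end of the path; C7-O5 is 2.37 Å long (bond order 0.16).

Where does the transition state lie? The transition state comes at 36% of the stretch of the path in which the bonds change.

How high is that transition state? The calculation gives a barrier of 6.3 kcal/mol in electronic energy above the minimum at the reactant end of the path at B3LYP-D3(BJ)/def2-SVP in the gas phase. Beside it stands a barrier of 6.2 kcal/mol in electronic energy above the minimum at the reactant end of the path at ωB97M-V/def2-TZVP//B3LYP-D3(BJ)/def2-SVP in the gas phase.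

How far has C7-O5 come there in bond order? At the transition state the forming bond stands at 18% of its change in bond order; under 40% counts as early and over 60% as late, so it is early; the per cent of the stretch measures something else, the place on the way.

At what place on the way does C7-O5 pass the middle of its change? C7-O5 reaches half of its change at 66% of the stretch of the path in which the bonds change.

Let us read C7-O5 once more. 96% into the stretch of the path in which the bonds change, the electronic energy at B3LYP-D3(BJ)/def2-SVP in the gas phase stands at 13.5 kcal/mol below the minimum at the reactant end of the path; C7-O5 is 1.49 Å long (bond order 0.94). The point at 96% of that stretch is not the path's end: its energy stands 10.3 kcal/mol above the minimum at the product end of the path. The step as drawn has a reaction energy that comes to -23.8 kcal/mol in electronic energy between the minima at the two ends of the path at B3LYP-D3(BJ)/def2-SVP in the gas phase.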